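Which bonds change in the step `C[BH-:5](C)[N+:9](C1OCCO1)=[CH2:2]>>C[B:5](C)[N:9](C1OCCO1)[CH3:2]`, and how high is its barrier? H5-C2 forms and B5-H5 breaks. The step drawn here, read from left to right, is a hydride shift from boron to carbon in the Lewis adduct of a borane and an imine. The step starts from the Lewis adduct of the borane and the imine, and the B-N bond stays; the saddle point and the path are computed here for that adduct alone, in the gas phase. The reactant is a single molecule with a formal negative charge on B5 and a formal positive charge on N9. B5 carries H5, two methyl groups and N9. N9 carries B5, a double bond to the methylene carbon C2, and a carbon of a five-membered ring that holds two oxygen atoms; this ring carbon stands between the two oxygens and bears one hydrogen. In the product, C2-N9 drops to a single bond, and C2 is a methyl group on N9, with H5 as one of its three hydrogens. B5 has three bonds, to its two methyl groups and to N9. N9 is bonded to B5, C2 and the ring carbon, and B5 and N9 are both formally neutral. The geometries are those optimised in the gas phase, and a solvent model enters by single-point energies on them; barriers are told in electronic energy, at B3LYP-D3(BJ)/def2-SVP; the zero of every barrier is the reactant at its lowest located minimum. For this step a barrier of 24.8 kcal/mol in the gas phase stands beside one of 27.7 kcal/mol in a conductor-like polarizable continuum model of acetonitrile: a change of +2.9 kcal/mol. Taking the 108 counted steps of the class together, the same change of medium shifts the barrier by +2.7 kcal/mol in the median, and by +1.9 kcal/mol to +3.3 kcal/mol in eight of ten; this step is one of the counted; it lies within that span. For a further step that belongs to this class, the barrier in the gas phase plus 2.7 kcal/mol serves as the estimate of the one in the conductor-like model of acetonitrile; the margin on that is 0.8 kcal/mol, the span's greatest distance from the median; the margin tells how well the one medium's barrier can stand in for the other's, nothing on the continuum model's accuracy. Carried out on this step, the rule gives 24.8 kcal/mol plus 2.7 kcal/mol, that is 27.5 kcal/mol, while the conductor-like model of acetonitrile gives 27.7 kcal/mol, and that leaves 0.2 kcal/mol, inside the margin; had nothing been added, 2.9 kcal/mol would lie between the two.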